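`O=[C:9]1[O:1][CH2:6][C@@H:2]1Oc1ccccc1`

Two bonds have to break, C2-C6 and O1-C9, and I write the step down so that I can see them: `O=[C:9]1[O:1][CH2:6][C@@H:2]1Oc1ccccc1>>O=[C:9]=[CH:2]Oc1ccccc1.[O:1]=[CH2:6]`. As drawn, from left to right, this step is a [2+2] cycloreversion of a beta-lactone to a ketene and a carbonyl compound.

I start with the reactant, `O=[C:9]1[O:1][CH2:6][C@@H:2]1Oc1ccccc1`. It is a four-membered ring. The ring atoms are C9, O1, C6 and C2. C9 carries the carbonyl oxygen outside the ring. O1 is the ring oxygen, joined to C9 and C6. C6 is a methylene carbon. C2 carries one hydrogen and the phenoxy group, and it is a stereocentre as drawn.

I cut C2-C6 and O1-C9 in my head. That leaves two fragments. One fragment holds C9, C2 and the phenoxy group: `O=[C:9]=[CH:2]Oc1ccccc1`. The other holds O1 and C6: `[O:1]=[CH2:6]`. C2 and C9 stay joined, and so do C6 and O1. C2-C9 rises to a double bond. C6-O1 rises to a double bond. The carbonyl oxygen stays on C9. The phenoxy group stays on C2. C6 keeps its two hydrogens. The drawing tells me what goes and what stays. That much I can commit to.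

Now I fix my terms. Unless something else is named, barriers are counted from the minimum at the reactant end of the path and given in electronic energy, in the gas phase, at B3LYP-D3(BJ)/def2-SVP. By bond order is meant the Wiberg bond order in the IAO basis. The path has a single stage.

I walk the path from the reactant end. What lengths and bond orders do C2-C6 and O1-C9 have partway along the stretch? The point at 51% of the stretch of the path in which the bonds change has an electronic energy at B3LYP-D3(BJ)/def2-SVP in the gas phase of 43.7 kcal/mol above the minimum at the reactant end of the path, with 2.20 Å for C2-C6 (bond order 0.54), 1.49 Å for O1-C9 (0.79).

Where does the transition state lie? The transition state is reached at 73% of the stretch of the path in which the bonds change.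

How far have the two breaking bonds come at that point? The two breaking bonds have made 72% of their change in bond order at the transition state, on average: by that measure (under 40% early, over 60% late) it is late; where it lies on the way, in per cent of the stretch, is another measure.

How high is the top of the climb? The climb comes out as a barrier of 52.0 kcal/mol in electronic energy above the minimum at the reactant end of the path at B3LYP-D3(BJ)/def2-SVP in the gas phase. Beside it, the calculation has a barrier of 57.5 kcal/mol in electronic energy above the minimum at the reactant end of the path at ωB97M-V/def2-TZVP//B3LYP-D3(BJ)/def2-SVP in the gas phase.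

I go on along the path and look at C2-C6 and O1-C9 again. The point at 74% of the stretch of the path in which the bonds change has an electronic energy at B3LYP-D3(BJ)/def2-SVP in the gas phase of 52.0 kcal/mol above the minimum at the reactant end of the path, with 2.42 Å for C2-C6 (bond order 0.22), 1.89 Å for O1-C9 (0.34).

The path goes on beyond the point at 74% of that stretch: the energy there is still 16.5 kcal/mol above the minimum at the product end of the path. The calculation gives a 35.5 kcal/mol reaction energy in electronic energy between the minima at the two ends of the path at B3LYP-D3(BJ)/def2-SVP in the gas phase.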